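A: Two bonds are at stake in `c1ccc([C:2]2=[CH:7]CCC[C@H:8]2[N:9]=[N+:6]=[N-:3])nc1>>c1ccc([C:2]2=[CH:8]CCC[C@@H:7]2[N:3]=[N+:6]=[N-:9])nc1`: N3-C7 forms and N9-C8 breaks.

B: What else changes in the drawing?

A: The reactant holds a six-membered carbon ring with a pyridyl group on it. That group stands on C2. C2-C7 drops to a single bond, and C8-C2 rises to a double bond. The azide group is bound to C8 through N9 on the left and to C7 through N3, its other end, on the right.

B: What kind of step is that?

A: As drawn, from left to right, this step is a [3,3]-sigmatropic shift of an allylic azide (Winstein rearrangement). The two sides of this step are mirror images of one molecule, which a drawing without stereo marks does not show: the step is degenerate.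

B: Then what is open: how high is the barrier, which kind of energy names it, and from where is it counted?

A: Energies are given in electronic energy at ωB97M-V/def2-TZVP//B3LYP-D3(BJ)/def2-SVP in the gas phase, unless something else is named, and a barrier is counted from the reactant at its lowest located minimum. The calculation finds a 25.9 kcal/mol barrier in electronic energy above the reactant at its lowest located minimum at ωB97M-V/def2-TZVP//B3LYP-D3(BJ)/def2-SVP in the gas phase for this saddle point.

B: That is the bare electronic energy. What comes next?

A: With zero-point energy in the count, the step has a 24.8 kcal/mol barrier in electronic energy with zero-point energy above the reactant at its lowest located minimum at ωB97M-V/def2-TZVP//B3LYP-D3(BJ)/def2-SVP in the gas phase.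

B: And enthalpy? What is that quantity, strictly?

A: The enthalpy of activation is the difference in enthalpy between the transition state and the reactant, the heat taken up on reaching the saddle point at constant pressure. For this azide the computed figure is a 24.4 kcal/mol barrier in enthalpy above the reactant at its lowest located minimum at ωB97M-V/def2-TZVP//B3LYP-D3(BJ)/def2-SVP in the gas phase.

B: Free energy?

A: The harmonic treatment yields a 26.0 kcal/mol barrier in free energy (harmonic, 1 atm) above the reactant at its lowest located minimum at ωB97M-V/def2-TZVP//B3LYP-D3(BJ)/def2-SVP in the gas phase. A separate treatment of the low modes yields a 25.4 kcal/mol barrier in free energy (low modes after Grimme, 1 atm) above the reactant at its lowest located minimum at ωB97M-V/def2-TZVP//B3LYP-D3(BJ)/def2-SVP in the gas phase.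

B: What does the standard state do to each of those?

A: In the harmonic case, the molar standard state brings a 26.0 kcal/mol barrier in free energy (harmonic, 1 M) above the reactant at its lowest located minimum at ωB97M-V/def2-TZVP//B3LYP-D3(BJ)/def2-SVP in the gas phase. With the low modes treated apart, the molar standard state brings a 25.4 kcal/mol barrier in free energy (low modes after Grimme, 1 M) above the reactant at its lowest located minimum at ωB97M-V/def2-TZVP//B3LYP-D3(BJ)/def2-SVP in the gas phase.

B: From where else can the count start?

A: The minimum at the reactant end of the path is a starting point of its own, and from there the calculation reports a 26.1 kcal/mol barrier in electronic energy above the minimum at the reactant end of the path at ωB97M-V/def2-TZVP//B3LYP-D3(BJ)/def2-SVP in the gas phase.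

B: Where does the step lead?

A: The step ends with a -0.8 kcal/mol reaction energy in electronic energy between the minima at the two ends of the path at B3LYP-D3(BJ)/def2-SVP in the gas phase. The step also shows a -0.2 kcal/mol reaction energy in electronic energy between the minima at the two ends of the path at ωB97M-V/def2-TZVP//B3LYP-D3(BJ)/def2-SVP in the gas phase.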